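The reactant `CC[C:3]1=[CH:2][CH:1]=[CH:9][C@:8]1(C)[C:6](=O)OC` has a five-membered ring. C8 carries a methyl group and the ester group, whose carbon is C6. C9, next to C8, carries one hydrogen, and C3, on the other side of C8, carries an ethyl group. The step as drawn is `CC[C:3]1=[CH:2][CH:1]=[CH:9][C@:8]1(C)[C:6](=O)OC>>CC[C:3]1=[C:8](C)[C@@H:9]([C:6](=O)OC)[CH:1]=[CH:2]1`. The step drawn here, read from left to right, is a [1,5]-sigmatropic shift of an acyl group around a cyclopentadiene ring. The C6-C8 bond breaks and the C6-C9 bond forms in the same step. C8-C3 rises to a double bond and C1-C2 rises to a double bond, while C9-C1 drops to a single bond and C2-C3 drops to a single bond.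

The forecaster reasoned that the ester group should shift more readily than an alkyl group because its carbonyl pi system could interact with the diene at the transition state. The forecaster judged the methyl and ethyl groups to be spectators for the electronic part. The forecaster expected the product to be the more stable isomer because the C3-C8 double bond would carry both the ethyl and the methyl group. The forecaster reasoned that losing the quaternary carbon at C8 would help as well.

Now the height of the climb. Energies are given in electronic energy at ωB97M-V/def2-TZVP//B3LYP-D3(BJ)/def2-SVP in the gas phase, unless something else is named, and a barrier is counted from the reactant at its lowest located minimum. The calculation gives the step a 32.1 kcal/mol barrier in electronic energy above the reactant at its lowest located minimum at ωB97M-V/def2-TZVP//B3LYP-D3(BJ)/def2-SVP in the gas phase. The blind forecast of 26.0 kcal/mol for the barrier in electronic energy above the reactant at its lowest located minimum at ωB97M-V/def2-TZVP//B3LYP-D3(BJ)/def2-SVP in the gas phase was 6.1 kcal/mol too low.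

Zero-point energy comes next, with a 30.6 kcal/mol barrier in electronic energy with zero-point energy above the reactant at its lowest located minimum at ωB97M-V/def2-TZVP//B3LYP-D3(BJ)/def2-SVP in the gas phase. The enthalpy of activation is the heat that must go in to bring a mole of reactant to the saddle point at constant pressure. For the enthalpy, the step shows a 30.5 kcal/mol barrier in enthalpy above the reactant at its lowest located minimum at ωB97M-V/def2-TZVP//B3LYP-D3(BJ)/def2-SVP in the gas phase. Free energy then comes in, with a 31.0 kcal/mol barrier in free energy (harmonic, 1 atm) above the reactant at its lowest located minimum at ωB97M-V/def2-TZVP//B3LYP-D3(BJ)/def2-SVP in the gas phase. Changing the treatment of the low modes gives a 30.7 kcal/mol barrier in free energy (low modes after Grimme, 1 atm) above the reactant at its lowest located minimum at ωB97M-V/def2-TZVP//B3LYP-D3(BJ)/def2-SVP in the gas phase. Moving the standard state gives a 31.0 kcal/mol barrier in free energy (harmonic, 1 M) above the reactant at its lowest located minimum at ωB97M-V/def2-TZVP//B3LYP-D3(BJ)/def2-SVP in the gas phase. The same move on the low-mode treatment gives a 30.7 kcal/mol barrier in free energy (low modes after Grimme, 1 M) above the reactant at its lowest located minimum at ωB97M-V/def2-TZVP//B3LYP-D3(BJ)/def2-SVP in the gas phase.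

From where is all this counted? Each of these barriers starts at the reactant in its lowest minimum. The path itself starts from a minimum of its own at the reactant end. Counted from there, the step has a 29.7 kcal/mol barrier in electronic energy above the minimum at the reactant end of the path at ωB97M-V/def2-TZVP//B3LYP-D3(BJ)/def2-SVP in the gas phase.

The step leads to the product `CCC1=C(C)[C@@H](C(=O)OC)C=C1`. The path ends with a reaction energy in electronic energy between the minima at the two ends of the path at ωB97M-V/def2-TZVP//B3LYP-D3(BJ)/def2-SVP in the gas phase that comes to -2.7 kcal/mol. Beside it stands a reaction energy in electronic energy between the minima at the two ends of the path at B3LYP-D3(BJ)/def2-SVP in the gas phase that comes to -3.0 kcal/mol. The step also shows a reaction energy in electronic energy between the separate, relaxed molecules of the two sides at ωB97M-V/def2-TZVP//B3LYP-D3(BJ)/def2-SVP in the gas phase that comes to -1.3 kcal/mol. The blind forecast of -5.0 kcal/mol for the reaction energy in electronic energy between the separate, relaxed molecules of the two sides at ωB97M-V/def2-TZVP//B3LYP-D3(BJ)/def2-SVP in the gas phase was 3.7 kcal/mol too low.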